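The cyclopropyl member: `c1ccc([C:1]2=[CH:10][C:7](=[O:4])[C:8](=[O:3])[O:2]2)c(C2CC2)c1>>c1ccc([C:1]([CH:10]=[C:7]=[O:4])=[O:2])c(C2CC2)c1.[C-:8]#[O+:3]`

The 1,3-dioxolan-2-yl member: `c1ccc([C:1]2=[CH:10][C:7](=[O:4])[C:8](=[O:3])[O:2]2)c(C2OCCO2)c1>>c1ccc([C:1]([CH:10]=[C:7]=[O:4])=[O:2])c(C2OCCO2)c1.[C-:8]#[O+:3]`

One class holds both reactions shown: taken from left to right as drawn, either one is a loss of carbon monoxide from a furan-2,3-dione to an alpha-oxoketene.

The cyclopropyl member and the 1,3-dioxolan-2-yl member share one reacting core and differ in one group. On the left-hand side of each stands one molecule built around a five-membered ring of four carbons and one oxygen. Going round that ring gives C1, O2, C8, C7 and C10, then back to C1. C8 carries O3, C7 carries O4, and C1 carries a benzene ring. On the right-hand side of each stand two molecules: carbon monoxide, made of C8 and O3, and an open chain. In that chain C1 is a ketone carbon bearing O2, and C10 links it to a ketene end made of C10, C7 and O4.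

Two bonds are gone on the right-hand side, O2-C8 and C8-C7, and the ring with them. No new pair of atoms is joined. O2-C1 rises to a double bond, C7-C10 rises to a double bond, and C10-C1 drops to a single bond. C8-O3 is drawn double on the left-hand side and triple on the right-hand side.

The changed group is the cyclopropyl group in one member and the 1,3-dioxolan-2-yl group in the other. On both sides of each reaction it stands on the benzene carbon next to the one bonded to C1, further off from the atoms whose bonds change.

Structures are not part of the comparison: reactants and products are those optimised at B3LYP-D3(BJ)/def2-SVP for both levels; the four reaction energies are electronic energies, computed for the gas phase; lower means further towards the negative; at 1.0 kcal/mol or less apart, two reaction energies are too close to call; one definition serves both members: right-hand side less left-hand side, taken between the separate, relaxed molecules of the two sides.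

The reaction energies at B3LYP-D3(BJ)/def2-SVP are 23.4 kcal/mol (the cyclopropyl member) and 22.1 kcal/mol (the 1,3-dioxolan-2-yl member), so that the 1,3-dioxolan-2-yl member lies 1.3 kcal/mol lower.

At ωB97M-V/def2-TZVP the cyclopropyl member shows a reaction energy of 14.7 kcal/mol, the 1,3-dioxolan-2-yl member one of 14.4 kcal/mol; with a difference of 0.3 kcal/mol no lower member is named.

Subtracting the cyclopropyl member's reaction energy from the 1,3-dioxolan-2-yl member's gives the energy of a formal exchange: the 1,3-dioxolan-2-yl member's reaction forwards, the cyclopropyl member's backwards.

From B3LYP-D3(BJ)/def2-SVP to ωB97M-V/def2-TZVP, -8.7 kcal/mol is the shift of the cyclopropyl member's reaction energy and -7.7 kcal/mol that of the 1,3-dioxolan-2-yl member's; that takes the difference from -1.3 kcal/mol to -0.3 kcal/mol: a change of 1.0 kcal/mol.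

For 391 counted pairs from 284 reactions of the class, this change of level shifts a reaction energy by 8.0 kcal/mol and the difference within a pair by 0.5 kcal/mol, median sizes; in eight pairs out of ten the difference changes by at most 1.8 kcal/mol; 231 pairs can be ranked at B3LYP-D3(BJ)/def2-SVP, and at ωB97M-V/def2-TZVP the ranking is unchanged in 204, reversed in none and lost, as too close, in 27; this pair was itself counted for the class.

For a pair of the class that was not counted, estimate the difference at ωB97M-V/def2-TZVP by the one at B3LYP-D3(BJ)/def2-SVP; eight times out of ten the two lie within 1.8 kcal/mol; in 204 of the 231 ranked pairs the lower member stays the same; one reaction energy alone shifts by 8.0 kcal/mol in the median, at least double the 0.5 kcal/mol of a difference; whether either level is right in itself, these counts do not say.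

The rule, applied to this pair, misses by 1.0 kcal/mol, within the 1.8 kcal/mol allowed; at B3LYP-D3(BJ)/def2-SVP the lower reaction energy belongs to the 1,3-dioxolan-2-yl member; at ωB97M-V/def2-TZVP the call is too close.

How often such an estimate holds was counted on some computed cases of the class; for further cases it may hold less often.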